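Note to self, for later. The forecaster could see the structures, the bonds that change, the level and the medium, and it could see no number from the calculation. Drawn out, the whole step runs `C1[CH:5]=[CH:9][CH:1]=[CH:7]1.CCOC(=O)[C:3]#[C:4]C(F)(F)F>>CCOC(=O)[C:3]1=[C:4](C(F)(F)F)[C@H:7]2C[C@@H:5]1[CH:9]=[CH:1]2`. The step drawn here, read from left to right, is a Diels-Alder reaction with an alkyne as the dienophile. Turning an acyl group about its bond to the alkyne carbon can give more than one saddle point, and only one of them is given here, so its barrier is not shown to be the lowest; in a check of twelve reactions of ester and ketone alkynes (b3lyp-d3bj with def2-svp, three starts each, one group turned) two or three were found, the next about as high as the lowest on ten. Partner A is `[CH:9]1=[CH:5]C[CH:7]=[CH:1]1`, which bears C1, C5, C7 and C9, and partner B is `CCOC(=O)[C:3]#[C:4]C(F)(F)F`, which bears C3 and C4.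

Reading the drawing: partner A is a ring of five carbons, and C5 and C7 are the two ends of its run of four doubly linked carbons, with C9 and C1 between them. C3 carries the ester group and C4 the trifluoromethyl group. Two bonds form, C5-C3 and C7-C4. C5-C9 and C1-C7 each drop to a single bond, while C9-C1 rises to a double bond. C3-C4 goes from the triple bond on the left to the double bond of the product.

Now the forecaster's line of thought. The forecaster reasoned that the ring locked partner A in its reactive shape at no conformational cost. It judged that the ester and trifluoromethyl groups made partner B a strong acceptor, and it reasoned that both groups should bring the barrier down. It argued that an alkyne should carry a somewhat higher intrinsic barrier than a comparable alkene, and it judged that this should keep its number from going lower. The forecaster reasoned that the ester group polarised the triple bond and made C4 the more electrophilic end. It expected C7-C4 to be the shorter forming bond at the saddle point and C5-C3 the longer one. The forecaster reasoned that turning two pi bonds into two sigma bonds should release plenty of energy, and it expected an early transition state.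

On to the calculation. At the saddle point the reacting atoms form a ring of six atoms. Along the path the bonds change in one stage. The optimised structure has C5-C3 measuring 2.47 Å at the transition state. The forecast of 2.40 Å for C5-C3 is 0.07 Å shorter than the calculated value and counts as a hit. The other new bond appears as C7-C4 measuring 2.10 Å. The forecast of 2.15 Å for C7-C4 is 0.05 Å longer than the calculated value and counts as a hit. The path ends with C5-C3 measuring 1.55 Å at the product end of the path and C7-C4 measuring 1.54 Å.

Bond orders next. Bond orders are Wiberg bond orders in the IAO basis and charges are IAO charges, at B3LYP-D3(BJ)/def2-SVP. The two new contacts show C5-C3 with a bond order of 0.21 at the transition state and C7-C4 with a bond order of 0.37. Around the ring the saddle point has C5-C9 with a bond order of 1.54, C9-C1 with a bond order of 1.37 and C1-C7 with a bond order of 1.43. Between the alkyne carbons sits C3-C4 with a bond order of 2.36. C5-C3 has covered 22% of the way to its product bond order, and C7-C4 has covered 38% of the way to its product bond order. On average the two forming bonds stand at 30% of their change in bond order. As to where the saddle point sits on the path, the blind forecast that the transition state would be early holds: the saddle point is early.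

Charge between the partners: partner A has given up 0.22 e of charge at the transition state, and partner B has taken up 0.22 e of charge at the transition state. Then the orbitals. Partner A has the HOMO of partner A at -6.0 eV at B3LYP-D3(BJ)/def2-SVP, and partner B has the LUMO of partner B at -2.1 eV at B3LYP-D3(BJ)/def2-SVP. The gap from the HOMO of partner A to the LUMO of partner B at B3LYP-D3(BJ)/def2-SVP, 4.0 eV, is smaller than the gap from the HOMO of partner B to the LUMO of partner A at B3LYP-D3(BJ)/def2-SVP, 7.7 eV.

Energies now. Unless something else is named, barriers are counted from the separated molecules and given in electronic energy, in the gas phase, at ωB97M-V/def2-TZVP//B3LYP-D3(BJ)/def2-SVP. Getting both molecules into shape has a price. The electronic distortion energy of partner A at B3LYP-D3(BJ)/def2-SVP in the gas phase, 12.7 kcal/mol, is larger than that of partner B, 10.8 kcal/mol. Against that stands an electronic interaction energy of -20.1 kcal/mol between the two distorted partners at the transition state at B3LYP-D3(BJ)/def2-SVP in the gas phase. Over the whole step the calculation arrives at a reaction energy that comes to -47.7 kcal/mol in electronic energy between the separate, relaxed molecules of the two sides at ωB97M-V/def2-TZVP//B3LYP-D3(BJ)/def2-SVP in the gas phase. For the climb, it has a barrier of 3.5 kcal/mol in electronic energy above the separated molecules at B3LYP-D3(BJ)/def2-SVP in the gas phase. Its second figure is a barrier of 8.8 kcal/mol in electronic energy above the separated molecules at ωB97M-V/def2-TZVP//B3LYP-D3(BJ)/def2-SVP in the gas phase. The blind forecast of 13.0 kcal/mol for the barrier in electronic energy above the separated molecules at ωB97M-V/def2-TZVP//B3LYP-D3(BJ)/def2-SVP in the gas phase lies 4.2 kcal/mol over the calculated value.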